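`CC/[CH:4]=[N+:6](/C)[CH2-:3].COC[N:2]=[CH2:1]`

C3 and C4, the two carbon ends of the dipole `CC/[CH:4]=[N+:6](/C)[CH2-:3]`, each have to take a new bond to one end of the imine `COC[N:2]=[CH2:1]`, and those ends are C1 and N2. Reading it as a synthetic chemist, I see a ring closure: three atoms of the dipole, C3, N6 and C4, join two atoms of the imine in a five-membered ring. C4-N6 drops to a single bond, and N2-C1 drops to a single bond. Nothing leaves either molecule, and every atom of both ends up in the product.

The imine can line up with the dipole in two ways. In one pairing C3-C1 and C4-N2 form, as drawn in `CC/[CH:4]=[N+:6](/C)[CH2-:3].COC[N:2]=[CH2:1]>>CC[C@H:4]1[N:6](C)[CH2:3][CH2:1][N:2]1COC`, and the product is `CC[C@H:4]1[N:6](C)[CH2:3][CH2:1][N:2]1COC`. In the other pairing C4-C1 and C3-N2 form, as drawn in `CC/[CH:4]=[N+:6](/C)[CH2-:3].COC[N:2]=[CH2:1]>>CC[C@H:4]1[N:6](C)[CH2:3][N:2](COC)[CH2:1]1`, and the product is `CC[C@@H:4]1[CH2:1][N:2](COC)[CH2:3][N:6]1C`. The ethyl group stays on C4, the methyl group on N6 and the methoxymethyl group on N2 in both. In the one ring N2 and N6 are both bonded to C4; in the other ring they are both bonded to C3.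

Each pairing also comes in two shapes. In the exo form the methoxymethyl group on N2 points away from N6, and in the endo form it points to the side of N6. That makes four paths from one pair of starting molecules, named by shape and by what C1 bonds to: the unsubstituted carbon C3, or the substituted carbon C4. Which of the four has the smallest barrier? Does exo or endo make a difference within one pairing? How far have the new bonds come at each transition state? Do the two rings differ in reaction energy?

Start with the four transition states, each with a ring of five reacting atoms. For how far a bond has come, the bond orders are of Wiberg's kind, in the IAO basis, at B3LYP-D3(BJ)/def2-SVP.

With C1 going to C3 in the exo form, the optimised structure has lengths of 2.59 Å for C4-N2 and 2.23 Å for C3-C1 at the transition state of the exo carbon to unsubstituted carbon path. In that structure the two forming bonds have made 24% of their change in bond order on average, with a synchronicity of 0.68 at the transition state of the exo carbon to unsubstituted carbon path. With C1 going to C4 in the exo form, the structure shows lengths of 2.24 Å for C4-C1 and 2.57 Å for C3-N2 at the transition state of the exo carbon to substituted carbon path. Here the two forming bonds have made 23% of their change in bond order on average, with a synchronicity of 0.73 at the transition state of the exo carbon to substituted carbon path. Back to C1 going to C3, now in the endo form, the structure has lengths of 2.44 Å for C4-N2 and 2.30 Å for C3-C1 at the transition state of the endo carbon to unsubstituted carbon path. Here the two forming bonds have made 21% of their change in bond order on average, with a synchronicity of 0.74 at the transition state of the endo carbon to unsubstituted carbon path. With C1 going to C4 in the endo form, the structure shows lengths of 2.26 Å for C4-C1 and 2.57 Å for C3-N2 at the transition state of the endo carbon to substituted carbon path. Here the two forming bonds have made 24% of their change in bond order on average, with a synchronicity of 0.74 at the transition state of the endo carbon to substituted carbon path. The transition state is early in all four paths.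

Now for the energies. Here the level is ωB97M-V/def2-TZVP//B3LYP-D3(BJ)/def2-SVP in the gas phase, energies are told in electronic energy and a barrier is measured from the separated molecules, save where something else is named. What do the four paths come to? In rising order of the barrier in electronic energy above the separated molecules at ωB97M-V/def2-TZVP//B3LYP-D3(BJ)/def2-SVP in the gas phase: the endo carbon to unsubstituted carbon path, -3.8 kcal/mol; the exo carbon to unsubstituted carbon path, -1.6 kcal/mol; the exo carbon to substituted carbon path, -0.5 kcal/mol, and the endo carbon to substituted carbon path, -0.2 kcal/mol, about the same.

The exo and endo forms of one pairing come next. For C1 going to C3, the barrier in electronic energy above the separated molecules at ωB97M-V/def2-TZVP//B3LYP-D3(BJ)/def2-SVP in the gas phase of the endo carbon to unsubstituted carbon path lies 2.2 kcal/mol below that of the exo carbon to unsubstituted carbon path. The endo carbon to unsubstituted carbon path is favoured over the exo carbon to unsubstituted carbon path, of the paths computed. Set across the two pairings, the barrier in electronic energy above the separated molecules at ωB97M-V/def2-TZVP//B3LYP-D3(BJ)/def2-SVP in the gas phase of the exo carbon to substituted carbon path lies 3.3 kcal/mol above that of the endo carbon to unsubstituted carbon path. The barrier in electronic energy above the separated molecules at ωB97M-V/def2-TZVP//B3LYP-D3(BJ)/def2-SVP in the gas phase of the endo carbon to substituted carbon path lies 3.6 kcal/mol above that of the endo carbon to unsubstituted carbon path. The four paths span a range of 3.6 kcal/mol between the lowest and the highest value of the barrier in electronic energy above the separated molecules at ωB97M-V/def2-TZVP//B3LYP-D3(BJ)/def2-SVP in the gas phase in the series.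

That leaves the two rings themselves. What do they come to in reaction energy? In rising order of the reaction energy in electronic energy between the separate, relaxed molecules of the two sides at ωB97M-V/def2-TZVP//B3LYP-D3(BJ)/def2-SVP in the gas phase: the endo carbon to unsubstituted carbon path, -65.6 kcal/mol, and the exo carbon to unsubstituted carbon path, -65.6 kcal/mol, about the same; the endo carbon to substituted carbon path, -64.2 kcal/mol, and the exo carbon to substituted carbon path, -64.2 kcal/mol, about the same. Does the reaction energy go along with the barrier here? Among the four paths, in every pair that differs in both, the lower barrier in electronic energy above the separated molecules at ωB97M-V/def2-TZVP//B3LYP-D3(BJ)/def2-SVP in the gas phase goes with the lower reaction energy between the separate, relaxed molecules of the two sides; in one further pair the barrier differs though the reaction energy does not.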